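`[H]/[N:2]=[CH:9]/OCC(N)=O`

What does this step do to the molecule, and what does its barrier come to?

The ring of atoms in which the bonds change is the three-membered ring of H9, N2 and C9 at the saddle point, in the reaction `[H]/[N:2]=[CH:9]/OCC(N)=O>>NC(=O)CO[C-:9]=[NH2+:2]`. In this step a hydrogen-nitrogen bond forms and a carbon-hydrogen bond breaks; the steps of its class, steps that start from one molecule, taken from two public data sets and computed anew, all share this pattern of bonds between the same elements. For the class it counts which bonds change and which of them share an atom, nothing else in the molecule; no member has more than 9 non-hydrogen atoms.

Take the reactant from the left. It is one open-chain molecule of seven non-hydrogen atoms, with no formal charge on any atom. Its reacting end is a double bond between N2 and C9. N2 bears one further hydrogen, which carries no label. C9 bears H9 and an oxygen atom. That oxygen links C9 to a methylene group, and the methylene group carries an amide group, a carbonyl carbon with an unsubstituted amino group on it. The carbonyl carbon lies three bonds from C9, with the oxygen atom and the methylene group between them.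

The two atoms that exchange H9 are direct neighbours. On the carbon side, C9-H9 breaks; on the nitrogen side, N2-H9 is the new bond. The product is drawn with two hydrogens on N2, which now carries a formal positive charge. C9 now bears no hydrogen: its remaining partners are N2 and the oxygen atom, and it carries a formal negative charge.

Both barriers count from the minimum at the reactant end of the path, at B3LYP-D3(BJ)/def2-SVP, with geometries and harmonic frequencies of that level, as an ideal gas at 298.15 K and 1 atm; in this class one molecule passes through the saddle point. A free energy of activation holds more than the electronic barrier: the changes in zero-point energy and thermal enthalpy, and the entropy change times minus the temperature. The electronic barrier of this step, 84.3 kcal/mol, becomes 80.6 kcal/mol in free energy: the correction amounts to -3.7 kcal/mol. Taken alone the entropy term amounts to -0.1 kcal/mol; with one molecule, translation is kept and rotation nearly so, and what changes is vibration. The class is counted over 197 steps: their median correction is -3.7 kcal/mol, and four in five of them fall between -4.4 kcal/mol and -3.0 kcal/mol; the step told here lies inside that range. For a further step of the class: its electronic barrier less 3.7 kcal/mol, margin 0.7 kcal/mol: enough in at least four of five counted steps. Here: 80.6 kcal/mol with the median correction, 80.6 kcal/mol by the calculation: 0.0 kcal/mol apart, inside the margin.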